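Formyl member: `C[C@H:2]1[CH:9]=[C:6](C=O)[CH2:1][C:4]1=[O:8]>>C/[CH:2]=[CH:9]/[C:6](C=O)=[CH2:1].[C-:4]#[O+:8]`

Isopropyl member: `CC(C)[C:6]1=[CH:9][C@H:2](C)[C:4](=[O:8])[CH2:1]1>>CC(C)[C:6](/[CH:9]=[CH:2]/C)=[CH2:1].[C-:4]#[O+:8]`

The pair shown is made of two reactions of a single class: each time, from left to right as drawn, a cheletropic loss of carbon monoxide from a cyclic ketone to a diene.

One group is swapped between the two: the formyl member carries a formyl group on C6, and the isopropyl member carries an isopropyl group on that same atom. Left-hand side, each time: one molecule, a five-membered ring of C2, C9, C6, C1 and C4, with C4 the ketone carbon bearing O8 and C9-C6 the double bond of the ring. Right-hand side, each time: two molecules, an open-chain diene and carbon monoxide. The bond changes are the same for both members. C2-C4 and C1-C4 break, so the ring is gone and C4 and O8 stand as a separate molecule. C2-C9 rises to a double bond, C6-C1 rises to a double bond, C9-C6 drops to a single bond, and C4-O8 rises to a triple bond. The diene chain runs C2, C9, C6, C1, with C1 a methylene end. Now the place of the group: it sits directly on C6, one of the atoms whose bonds change. On the left-hand side C6 is double-bonded to C9, on the right-hand side to C1.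

Reaction energies are ranked with their signs, the more negative being the lower, and not ranked at 1.0 kcal/mol or less apart; for both members the reaction energy is taken between the separate, relaxed molecules of the two sides, right-hand side less left-hand side; neither the level nor the medium changes: each number is a reaction energy at B3LYP-D3(BJ)/def2-SVP in the gas phase; structures are not part of the comparison: reactants and products are those of B3LYP-D3(BJ)/def2-SVP, and so are the harmonic frequencies; in the free energies the temperature is 298.15 K and each molecule is an ideal gas at 1 atm; where one molecule becomes two, vibration is traded for the free motion of a further molecule, and the entropy so gained puts the reaction energy in free energy below the electronic one.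

In electronic energy the formyl member shows a reaction energy of 28.5 kcal/mol, the isopropyl member one of 29.4 kcal/mol; neither is named as the lower, since 0.9 kcal/mol is too close to call.

Taken in free energy, the reaction energy is 13.7 kcal/mol in the formyl member's case and 14.8 kcal/mol in the isopropyl member's: a difference of 1.1 kcal/mol, and the formyl member lies lower.

The isopropyl member's reaction energy less the formyl member's equals the energy of an exchange on paper, in which the isopropyl member's reaction runs forwards and the formyl member's backwards.

On going from electronic energy to free energy the reaction energy of the formyl member shifts by -14.8 kcal/mol, the one of the isopropyl member by -14.6 kcal/mol; the difference reads +0.9 kcal/mol in electronic energy and +1.1 kcal/mol in free energy and so changes by 0.2 kcal/mol.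

Within the class (320 counted pairs from 264 reactions), a reaction energy shifts by 14.8 kcal/mol in the median, a difference by 0.3 kcal/mol (sizes only); eight in ten differences change by 0.7 kcal/mol at most; for the 192 pairs that can be ranked in electronic energy, the ranking in free energy is the same in 163, reversed in none and too close to call in 29; this pair is one of the pairs counted for the class.

Looking ahead to the next pair of this class, estimate the difference in free energy by the one in electronic energy; eight times out of ten the two lie within 0.7 kcal/mol; the ranking is kept in 163 of 192 ranked pairs; single reaction energies are shifted at least twice as much, 14.8 kcal/mol against 0.3 kcal/mol in the median; what is measured is the change of the kind of energy, not the error of the harmonic treatment.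

Held against that rule, this pair's difference changes by 0.2 kcal/mol, within the rule's 0.7 kcal/mol; in electronic energy no lower member can be named, while in free energy the formyl member lies lower.

How often such an estimate holds was counted on some computed cases of the class; for further cases it may hold less often.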